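Which groups sit on the reacting atoms of `C(#C)C[N:8](CN1C(/C(=C\c2ccc([N+]([O-])=O)cc2)SC1=O)=O)CCC[CH2:5][Br:4]>>S1C(=O)N(C[N+:8]2(CC#C)CCC[CH2:5]2)C(/C1=C\c1ccc(cc1)[N+]([O-])=O)=O.[Br-:4]`? N8 carries three carbon groups: a propargyl group, a methylene joined to the nitrogen of a ring with two carbonyl groups, and the four-carbon chain that holds C5. C5 is the terminal methylene of that chain, and it bears Br4.

The change drawn is a ring closure in which an amine expels bromide from its own chain.

N8-C5 forms and C5-Br4 breaks. In the product N8 bears a positive formal charge and Br4 is a bromide anion. The new ring in the product has five atoms.

What should set the height of the barrier? The forecaster reasoned that a neutral molecule turning into a cation and an anion would set it. It reasoned that the two electron-withdrawing groups on N8 would weaken the nucleophile and raise the barrier. The forecaster judged the charge-separated side unfavourable and expected a late transition state. The forecaster expected C5-Br4 to be strongly stretched there. It also expected N8-C5 to be fairly advanced.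

What do the lengths look like? For scale, the computation finds C5-Br4 at 1.96 Å at the reactant end, and N8-C5 measuring 1.51 Å at the path's product end. The optimised structure of the saddle point has 1.98 Å for N8-C5 and 2.57 Å for C5-Br4 at the transition state. The forecast of 2.02 Å for N8-C5 was 0.04 Å too long. On the leaving side, the guess of 2.55 Å for C5-Br4 came out 0.02 Å too short.

Wiberg bond orders are those of GFN2-xTB. How far have the two bonds changed? The calculation assigns N8-C5 with a bond order of 0.37 at the saddle point and C5-Br4 with a bond order of 0.49.

How high does the barrier lie? The zero is the starting minimum, in gas-phase electronic energy, save where noted. The neural network potential OrbMol v2 yielded both energies and geometries. For this step the computation returns a barrier of 28.8 kcal/mol. The blind guess of 25.0 kcal/mol for the barrier turned out 3.8 kcal/mol too low. A single starting conformer stands behind the barrier.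

Where does the step finish? The computed balance between the two sides is a reaction energy of 9.6 kcal/mol, from the first minimum to the last, with the products still together as an ion pair. The potential was fitted to ωB97M-V/def2-TZVPD. The reaction energy is uphill only because nothing solvates the ions in the gas phase: in a polar solvent such a ring closure runs downhill, to the ammonium salt.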